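`O=[N+]([O-])c1ccc([C:6]([O:1][CH2:5][CH:3]=[CH2:9])=[S:4])cc1>>O=[N+]([O-])c1ccc([C:6](=[O:1])[S:4][CH2:9][CH:3]=[CH2:5])cc1`

`CC(C)[C:6]([O:1][CH2:5][CH:3]=[CH2:9])=[S:4]>>CC(C)[C:6](=[O:1])[S:4][CH2:9][CH:3]=[CH2:5]`

The pair shown is made of two reactions of a single class: from left to right as drawn, a [3,3] rearrangement of an O-allylic thiono compound to the S-allylic thiolo compound, drawn as one step each time.

One group on C6 separates the two drawings: the 4-nitrophenyl member has a 4-nitrophenyl ring there, and the isopropyl member has an isopropyl group. The rest of the account serves for both members. On the left-hand side, C6 is double-bonded to the sulfur S4 and single-bonded to the oxygen O1. O1 carries a three-carbon allyl chain through its C5 end, and the chain's double bond lies between C3 and C9. On the right-hand side, C6 is double-bonded to O1 and single-bonded to S4. S4 carries the allyl chain through its C9 end, and the chain's double bond lies between C5 and C3.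

The right-hand side has a bond that the left-hand side lacks: S4-C9 forms. O1-C5 breaks and is gone. S4-C6 drops to a single bond and C6-O1 rises to a double bond. In the chain, C3-C9 drops to a single bond and C5-C3 rises to a double bond.

On each side the changed group is attached at C6 itself, an atom whose bonds to S4 and O1 both change. In the 4-nitrophenyl member, a ring carbon is bonded to C6, and the nitro group stands at the ring position opposite that carbon. In the isopropyl member, the group's central carbon, which bears two methyl groups, is bonded to C6.

Which member has the lower, that is the more negative, reaction energy is said only for differences above 1.0 kcal/mol; the four reaction energies are electronic energies, computed at B3LYP-D3(BJ)/def2-SVP; both reaction energies are defined alike: the difference between the reactant and the product, each at its lowest located minimum, with the left-hand side subtracted; the four numbers rest on the structures optimised in the gas phase.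

The 4-nitrophenyl member's reaction energy in the gas phase amounts to -10.5 kcal/mol, the isopropyl member's to -12.3 kcal/mol: the isopropyl member is lower in reaction energy by 1.8 kcal/mol.

Taken in a conductor-like polarizable continuum model of toluene, the reaction energy is -10.7 kcal/mol in the 4-nitrophenyl member's case and -12.3 kcal/mol in the isopropyl member's: a difference of 1.6 kcal/mol, and the isopropyl member lies lower.

Run the isopropyl member's reaction forwards and the 4-nitrophenyl member's backwards, on paper: the energy of that exchange is the isopropyl member's reaction energy less the 4-nitrophenyl member's.

From the gas phase to the conductor-like model of toluene, -0.2 kcal/mol is the shift of the 4-nitrophenyl member's reaction energy and 0.0 kcal/mol that of the isopropyl member's; with its sign, the difference is -1.8 kcal/mol before and -1.6 kcal/mol after the change, 0.2 kcal/mol apart.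

For 143 pairs from 121 reactions of the class, the median shift of a reaction energy is 0.2 kcal/mol in size, the median change of a difference 0.2 kcal/mol; eight in ten differences change by 0.3 kcal/mol or less; for the 64 pairs that can be ranked in the gas phase, the ranking in the conductor-like model of toluene is the same in 57, reversed in none and too close to call in 7; this pair is part of that count.

For one more pair from the class, take the difference in the conductor-like model of toluene to be its value in the gas phase: within 0.3 kcal/mol of that value eight times out of ten; the ranking is kept in 57 of 64 ranked pairs; for a single reaction energy the median shift, 0.2 kcal/mol, is not above the 0.2 kcal/mol by which a difference changes; whether the continuum model is right in itself, these counts do not say.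

In this pair the difference changes by 0.2 kcal/mol, within the rule's 0.3 kcal/mol; and the isopropyl member keeps the lower reaction energy from the gas phase to the conductor-like model of toluene.

How often such an estimate holds was counted on some computed cases of the class; for further cases it may hold less often.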